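In `CC(C)(OC(F)(F)F)[C:9]#[CH:4].C[S:8][OH:3]>>CC(C)(OC(F)(F)F)/[CH:9]=[CH:4]/[S@:8](C)=[O:3]`, the bonds to be made are C9-H3 and C4-S8, and the bond to be broken is O3-H3.

The step drawn here, read from left to right, is a syn addition of a sulfenic acid to an alkyne over five centres, giving the vinyl sulfoxide.

What are the two molecules on the left? One is the alkyne `[CH:4]#[C:9]C(C)(C)OC(F)(F)F`, whose terminal carbon C4 carries one hydrogen. Its internal carbon C9 carries a tertiary carbon bearing two methyl groups and a trifluoromethoxy group. The other is the sulfenic acid `C[S:8][OH:3]`, with a methyl group on its sulfur S8 and with H3 on its oxygen O3.

What stands on the right? One molecule stands there, the vinyl sulfoxide `C[S@](=O)/C=C/C(C)(C)OC(F)(F)F`.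

What becomes of the alkyne carbons? C9-C4, a triple bond on the left, is a double bond on the right, and each of its two carbons now carries one hydrogen. The double bond is drawn trans: the tertiary carbon on C9 and S8 on C4 lie on opposite sides of it, so the former H3 on C9 lies on the same side as S8.

What becomes of the sulfur and the oxygen? The bond between them is drawn single on the left and double on the right, and O3 has lost its hydrogen. S8 now carries three groups, the methyl group, O3 and C4. The drawing fixes the configuration at S8.

Throughout this class two molecules become one; both reaction energies are taken between the separate, relaxed molecules of the two sides, the reactant side's energy being taken off the product side's; a single level serves throughout, B3LYP-D3(BJ)/def2-SVP in the gas phase, for geometries and harmonic frequencies too. For this step the calculation gives a reaction energy of -29.1 kcal/mol in electronic energy and of -26.3 kcal/mol with zero-point energy: its correction is +2.8 kcal/mol. Zero-point energy is what vibrations hold even at absolute zero; where two molecules join, part of their translation and rotation turns into new vibrations, which add to the product side's zero-point energy. Taking every class together, over 22,029 computed steps in which two molecules become one, none larger than 28 non-hydrogen atoms, the median of the corrections is +4.5 kcal/mol and four in five fall between +3.4 kcal/mol and +5.6 kcal/mol; a step of an unknown class can go by this: add 4.5 kcal/mol to its electronic reaction energy, give or take 1.1 kcal/mol. That margin comes from the classes counted, most of them cycloadditions, and holds less often outside them. In this class by itself 289 steps are counted: a median correction of +2.9 kcal/mol, with four in five from +2.7 kcal/mol to +3.1 kcal/mol; this step lies inside that range. The reaction energy with zero-point energy of a further step of this class is estimated by its electronic reaction energy plus 2.9 kcal/mol, the margin being 0.2 kcal/mol, as far as that range reaches from the median; the margins told here describe the correction's spread, not the reaction energy's accuracy. On this step, by the count of molecules alone, -29.1 kcal/mol plus 4.5 kcal/mol gives -24.6 kcal/mol, 1.7 kcal/mol from the computed -26.3 kcal/mol: outside the count's margin of 1.1 kcal/mol. With the class known, -29.1 kcal/mol plus 2.9 kcal/mol comes to -26.2 kcal/mol, which leaves 0.1 kcal/mol to the computed -26.3 kcal/mol, inside the class's margin of 0.2 kcal/mol; the nearer estimate is the class's.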